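`O=c1o[cH:8][cH:6][cH:1][c:5]1Cl.Br[C:7]#[CH:4]`

Exam question: what changes at the barrier and at the transition state when the chlorine on C5 in `O=c1o[cH:8][cH:6][cH:1][c:5]1Cl.Br[C:7]#[CH:4]>>O=C1O[C@H:8]2[CH:6]=[CH:1][C@:5]1(Cl)[C:7](Br)=[CH:4]2` is replaced by fluorine, as in `O=c1o[cH:8][cH:6][cH:1][c:5]1F.Br[C:7]#[CH:4]>>O=C1O[C@H:8]2[CH:6]=[CH:1][C@:5]1(F)[C:7](Br)=[CH:4]2`?

Answer: two bonds have to form, C5-C7 and C8-C4, and none breaks as drawn. The drawn ring has six members, one of them oxygen, and the alkyne adds across it. C5 and C8 are the ring carbons that take up the new bonds. C7 carries the bromine and C4 carries a hydrogen. In the same step, C1-C6 rises to a double bond, C5-C1 drops to a single bond, C6-C8 drops to a single bond and C7-C4 drops from a triple to a double bond. In the product, C5 and C8 are linked through C1 and C6, through C7 and C4, and through the carbonyl carbon and the ring oxygen. C5 ends as a saturated carbon bonded to the halogen, the carbonyl carbon, C1 and C7.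

The one change therefore sits directly on a reacting atom: the halogen stands on C5, an atom that gains a bond, and everything else in the two reactions is identical. The open points are these. How high is the barrier in each member? At the transition state, how far has the bond at the changed carbon come beside its partner at C8, and how evenly do the two change? Where does each step end?

Now the barrier. What follows is electronic energy at ωB97M-V/def2-TZVP on geometries from B3LYP-D3(BJ)/def2-SVP in the gas phase wherever nothing else is named, with each barrier counted from the separated molecules. From the chloro member to the fluoro member the barrier in electronic energy above the separated molecules at ωB97M-V/def2-TZVP//B3LYP-D3(BJ)/def2-SVP in the gas phase goes down by 1.2 kcal/mol, from 22.9 kcal/mol to 21.7 kcal/mol.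

The transition states come next. The bond to ask about is C5-C7, which ends on the carbon with the exchanged group; then comes C8-C4. Bond orders are Wiberg bond orders in the IAO basis, at B3LYP-D3(BJ)/def2-SVP. Set side by side, the two members are about the same in the mean share of their change in bond order that the two forming bonds have made, the share of its change in bond order that C5-C7 has made and the share of its change in bond order that C8-C4 has made, all at the transition state. Inside the chloro member, the two new bonds can be set against each other: at the transition state of the chloro member, C5-C7 is less advanced than C8-C4. As for the place on the path, the transition state is early in both members.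

How evenly do the two bonds change? The synchronicity at the transition state of the chloro member, 0.74, is smaller than that at the transition state of the fluoro member, 0.83.

Where does the step end? The reaction energy in electronic energy between the separate, relaxed molecules of the two sides at ωB97M-V/def2-TZVP//B3LYP-D3(BJ)/def2-SVP in the gas phase for the fluoro member, -44.5 kcal/mol, is lower than that for the chloro member, -41.9 kcal/mol.

And the two barriers at the level of the geometries themselves? The barrier in electronic energy above the separated molecules at B3LYP-D3(BJ)/def2-SVP in the gas phase for the chloro member, 17.4 kcal/mol, and that for the fluoro member, 16.9 kcal/mol, are about the same.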